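Where on the way from these two molecules to the five-membered ring does the transition state lie, and how high does it stand?

Let us take this slowly, starting at the reactant end of the path, where every bond stands as drawn. Here is the whole step, with the reacting atoms labelled: `C/[N+:1]([CH2-:3])=[CH:6]\C.C/[CH:4]=[CH:7]/CO>>C[N:1]1[CH2:3][C@H:7](CO)[C@@H:4](C)[C@H:6]1C`. As drawn, from left to right, this step is a 1,3-dipolar cycloaddition of an azomethine ylide to an alkene.

Take the two molecules in turn. One is `C/[N+:1]([CH2-:3])=[CH:6]\C`. Its nitrogen, N1, carries the positive charge and bears a methyl group. N1 is joined by a double bond to C6, and C6 bears a methyl group of its own. N1 is also joined by a single bond to C3, a methylene end with the negative charge. The other molecule is `C/[CH:4]=[CH:7]/CO`. Its double bond joins C4 and C7. C4 bears a methyl group, and C7 bears a hydroxymethyl group.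

Now look across the arrow. The product is `C[N:1]1[CH2:3][C@H:7](CO)[C@@H:4](C)[C@H:6]1C`. It contains a five-membered ring. Walk round that ring and you meet N1, C3, C7, C4 and C6. Two new bonds are needed for this: C6-C4 forms and C3-C7 forms. C6-N1 drops to a single bond, and C4-C7 drops to a single bond. The drawn product carries no formal charge.

Two conventions come next. What follows is electronic energy at B3LYP-D3(BJ)/def2-SVP in the gas phase, with each barrier counted from the complex of the two partners, wherever nothing else is named. By bond order is meant the Wiberg bond order in the IAO basis. Along the path the bonds change in one stage.

Where does the transition state lie? The transition state is reached at 42% of the stretch of the path in which the bonds change. Its shape is endo, with the methyl group on C4 as the reference group.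

How high does it stand? The barrier comes out as a 6.7 kcal/mol barrier above the complex of the two partners, in electronic energy at B3LYP-D3(BJ)/def2-SVP in the gas phase. Beside it stands a 7.2 kcal/mol barrier above the complex of the two partners, in electronic energy at ωB97M-V/def2-TZVP//B3LYP-D3(BJ)/def2-SVP in the gas phase.

How far apart are the atoms of the two new bonds at that point, C6 and C4 on one side, C3 and C7 on the other? 42% of the way along the stretch of the path in which the bonds change, the electronic energy at B3LYP-D3(BJ)/def2-SVP in the gas phase lies 6.7 kcal/mol above the complex of the two partners; C6-C4 measures 2.43 Å (bond order 0.25), C3-C7 measures 2.57 Å (0.24).

How far have the bond changes come there? Judged by how far the bond changes have come at the transition state, 25% on average (under 40% early, over 60% late), the transition state is early; the per cent of the stretch says where it lies on the way, which is another measure.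

What do C6-C4 and C3-C7 measure at the close of the stretch? 100% of the way along the stretch of the path in which the bonds change, the electronic energy at B3LYP-D3(BJ)/def2-SVP in the gas phase lies 42.0 kcal/mol below the complex of the two partners; C6-C4 measures 1.67 Å (bond order 0.92), C3-C7 measures 1.72 Å (0.91).

Note that the point at 100% of that stretch is not the path's end: its energy stands 11.8 kcal/mol above the minimum at the product end of the path. The calculation gives a -53.8 kcal/mol reaction energy between the minima at the two ends of the path, in electronic energy at B3LYP-D3(BJ)/def2-SVP in the gas phase. For steps of this kind the more reliable ωB97M-V/def2-TZVP puts the reaction energy about 9 kcal/mol lower than B3LYP-D3(BJ)/def2-SVP does, which would make it about -63 kcal/mol for this step.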